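`OC[C:8](CCCC/[CH:2]=[CH:3]/[CH:6]=[CH2:5])=[CH2:9]`

Right, groups first. C8 carries a hydroxymethyl group and a tether of four methylene groups, and a double bond joins it to the terminal methylene carbon C9. The far end of that tether sits on C2, and C2 is double-bonded to C3. C3 is joined to C6 by a single bond, and C6 is double-bonded to the terminal methylene carbon C5. So C2, C3, C6 and C5 make one four-carbon unit, and C8 and C9 make a separate alkene. The reaction as drawn: `OC[C:8](CCCC/[CH:2]=[CH:3]/[CH:6]=[CH2:5])=[CH2:9]>>OC[C@:8]12CCCC[C@@H:2]1[CH:3]=[CH:6][CH2:5][CH2:9]2`. As drawn, from left to right, this step is an intramolecular Diels-Alder reaction.

Now I commit to the bonds. C5-C9 forms. C2-C8 forms. C6-C3 rises to a double bond. C5-C6 drops to a single bond. C3-C2 drops to a single bond. C9-C8 drops to a single bond. The drawn product has two fused six-membered rings, and the hydroxymethyl group stays on its carbon. The saddle point I follow has a trans ring fusion.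

What would one predict from this alone? The forecaster reasoned that the alkene at C8 and C9 would get no electronic push from its groups. The forecaster argued that the cost of reorganising the bonds would then set the barrier. The forecaster reasoned that C8 would become a quaternary centre and that C2-C8 should therefore lag behind C5-C9. The forecaster expected the bonds to change in one stage, with one transition state midway between the two ends and no intermediate.

Now I fix the terms. The level is B3LYP-D3(BJ)/def2-SVP in the gas phase, the energies are given in electronic energy and a barrier is counted from the minimum at the reactant end of the path, unless something else is named. The charges are IAO charges and the bond orders are of Wiberg's kind, in the IAO basis.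

I start with C5-C9 and C2-C8 on the climb. In the calculation, 4% into the stretch of the path in which the bonds change, the electronic energy at B3LYP-D3(BJ)/def2-SVP in the gas phase stands at 10.4 kcal/mol above the minimum at the reactant end of the path; C5-C9 is 2.69 Å long (bond order 0.06), C2-C8 is 2.69 Å long (0.06).

Where does the transition state lie? The transition state comes at 47% of the stretch of the path in which the bonds change. The blind forecast that the transition state would be central does not hold: early or late is judged here by the bond orders: on average the two forming bonds have come 35% of their way at the transition state (early under 40%, late over 60%), which makes it early; the place on the way, in per cent of the stretch, is a second measure.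

How high is the barrier? The calculation gives a barrier of 24.9 kcal/mol above the minimum at the reactant end of the path, in electronic energy at ωB97M-V/def2-TZVP//B3LYP-D3(BJ)/def2-SVP in the gas phase. Beside it stands a barrier of 19.9 kcal/mol above the minimum at the reactant end of the path, in electronic energy at B3LYP-D3(BJ)/def2-SVP in the gas phase. The blind forecast of 27.0 kcal/mol for the barrier in electronic energy above the minimum at the reactant end of the path at B3LYP-D3(BJ)/def2-SVP in the gas phase was 7.1 kcal/mol too high.

Now C5-C9 and C2-C8 again. How far along the stretch does each make its change? C5-C9 has made half of its change by 53% of the stretch of the path in which the bonds change, and C2-C8 has made half of its change by 58% of that stretch. The blind forecast that C5-C9 would change before C2-C8 along the path stays open: the calculation does not settle it. As for the shape of the path, the forecast that the path would run in one stage holds: along the path the bonds change in one stage.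

I return to C5-C9 and C2-C8 once again. On the computed path, 98% into the stretch of the path in which the bonds change, the electronic energy at B3LYP-D3(BJ)/def2-SVP in the gas phase stands at 18.4 kcal/mol below the minimum at the reactant end of the path; C5-C9 is 1.62 Å long (bond order 0.97), C2-C8 is 1.80 Å long (0.87). At 98% of that stretch the path is not yet at its end: the energy there lies 13.9 kcal/mol above the minimum at the product end of the path. Then comes a reaction energy of -32.3 kcal/mol between the minima at the two ends of the path, in electronic energy at B3LYP-D3(BJ)/def2-SVP in the gas phase.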